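Start with what sits on the reacting atoms in this reaction: `CN(C)C(=O)[C@@]1(C)C[C@@H:7]2[CH:3]=[CH:4][C@H:6]1[C:2](=O)[O:9]2>>O=[C:2]=[O:9].CN(C)C(=O)[C@@]1(C)C[CH:7]=[CH:3][CH:4]=[CH:6]1`. C6 carries the carbonyl carbon C2, and its other neighbours are C4 and a quaternary ring carbon that bears a methyl group and the dimethylamide group. C7 carries the ring oxygen O9, and its other neighbours are C3 and a methylene group. C2 and O9 are bonded to each other and form the bridge between C6 and C7.

As drawn, from left to right, this step is a retro-Diels-Alder loss of carbon dioxide from the bicyclic adduct of a 2-pyrone and an alkene.

Which bonds have to change? C6-C2 breaks and C7-O9 breaks, and the bridge leaves as carbon dioxide, where O9-C2 rises to a double bond. In the six-membered ring, C4-C3 drops to a single bond, while C3-C7 and C6-C4 each rise to a double bond.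

What would you forecast from this drawing? The forecaster reasoned that the unconjugated amide group should change the barrier little. The forecaster thought that the quaternary carbon next to C6 should matter little electronically. The forecaster judged that this ring system should lose carbon dioxide on moderate heating, and it inferred its barrier from that. The forecaster argued that trading sigma bonds for pi bonds would ordinarily be uphill. It reasoned that the stability of carbon dioxide and the release of the bicyclic frame should tip the balance downhill.

So how high is the climb? Energies are given in electronic energy at ωB97M-V/def2-TZVP//B3LYP-D3(BJ)/def2-SVP in the gas phase, unless something else is named, and a barrier is counted from the reactant at its lowest located minimum. The saddle point stands at a barrier in electronic energy above the reactant at its lowest located minimum at ωB97M-V/def2-TZVP//B3LYP-D3(BJ)/def2-SVP in the gas phase that comes to 37.3 kcal/mol. The blind forecast of 33.0 kcal/mol for the barrier in electronic energy above the reactant at its lowest located minimum at ωB97M-V/def2-TZVP//B3LYP-D3(BJ)/def2-SVP in the gas phase lies 4.3 kcal/mol under the calculated value.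

Now you can walk through the kinds of energy for this same saddle point. The next entry is a barrier in electronic energy with zero-point energy above the reactant at its lowest located minimum at ωB97M-V/def2-TZVP//B3LYP-D3(BJ)/def2-SVP in the gas phase that comes to 34.7 kcal/mol. What is the enthalpy of activation? It is the heat taken up at constant pressure on going to the saddle point. Here you meet a barrier in enthalpy above the reactant at its lowest located minimum at ωB97M-V/def2-TZVP//B3LYP-D3(BJ)/def2-SVP in the gas phase that comes to 35.0 kcal/mol. Free energy comes next, with a barrier in free energy (harmonic, 1 atm) above the reactant at its lowest located minimum at ωB97M-V/def2-TZVP//B3LYP-D3(BJ)/def2-SVP in the gas phase that comes to 34.4 kcal/mol. Switch the standard state and you read a barrier in free energy (harmonic, 1 M) above the reactant at its lowest located minimum at ωB97M-V/def2-TZVP//B3LYP-D3(BJ)/def2-SVP in the gas phase that comes to 34.4 kcal/mol. Take up the treatment of the low modes and you find a barrier in free energy (low modes after Grimme, 1 atm) above the reactant at its lowest located minimum at ωB97M-V/def2-TZVP//B3LYP-D3(BJ)/def2-SVP in the gas phase that comes to 34.3 kcal/mol. Switch the standard state once more and you arrive at a barrier in free energy (low modes after Grimme, 1 M) above the reactant at its lowest located minimum at ωB97M-V/def2-TZVP//B3LYP-D3(BJ)/def2-SVP in the gas phase that comes to 34.3 kcal/mol.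

Where does the step lead? The calculation reports a reaction energy in electronic energy between the minima at the two ends of the path at ωB97M-V/def2-TZVP//B3LYP-D3(BJ)/def2-SVP in the gas phase that comes to -7.7 kcal/mol. The same two ends show a reaction energy in electronic energy between the minima at the two ends of the path at B3LYP-D3(BJ)/def2-SVP in the gas phase that comes to -10.2 kcal/mol. The separated products give a reaction energy in electronic energy between the separate, relaxed molecules of the two sides at ωB97M-V/def2-TZVP//B3LYP-D3(BJ)/def2-SVP in the gas phase that comes to -4.8 kcal/mol. The blind forecast of -14.0 kcal/mol for the reaction energy in electronic energy between the separate, relaxed molecules of the two sides at ωB97M-V/def2-TZVP//B3LYP-D3(BJ)/def2-SVP in the gas phase lies 9.2 kcal/mol under the calculated value.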